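The step as drawn is `C[C:4](N)([OH:2])[CH2:7][C:6](O)=[O:5]>>C[C:4](N)=[O:2].O[C:6]([OH:5])=[CH2:7]`. Which carbon of the chain between the carbinol centre and the acid group ends up carrying extra negative charge at the saddle point?

The starting material `C[C:4](N)([OH:2])[CH2:7][C:6](O)=[O:5]` is a butanoic acid whose third carbon holds a methyl group, an amino group and a hydroxyl group. It comes apart into the amide `C[C:4](N)=[O:2]` and the enediol `O[C:6]([OH:5])=[CH2:7]`. The hydroxyl hydrogen H2 leaves O2 as O2-H2 breaks, and the new bond O5-H2 forms to the carbonyl oxygen of the acid. The carbon-carbon bond C4-C7 breaks. For the amide and the enediol, at the product end of the path the product molecules lie side by side in one complex.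

The Wiberg bond orders (IAO basis, at B3LYP-D3(BJ)/def2-SVP) of the bonds that change, each at the reactant end of the path, at the transition state and at the product end: O5-H2 0.05, 0.34, 0.71; O2-H2 0.82, 0.53, 0.14; C4-C7 0.94, 0.27, 0.00; C4-O2 0.97, 1.29, 1.62; C7-C6 0.98, 1.40, 1.74; C6-O5 1.74, 1.35, 1.07.

Three of these bonds are made or cut outright, the two to the travelling hydrogen H2 and the carbon-carbon link. By the calculation, the synchronicity at the transition state is 0.82: it is counted only over the bonds that form or break (O5-H2, O2-H2 and C4-C7), not over those that only change their order, and 1 would mean that all of them have gone through the same share of their change in bond order.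

In e, and in the order reactant end of the path, transition state, product end, the named atoms bear these IAO charges, at B3LYP-D3(BJ)/def2-SVP: H2 0.34, 0.33, 0.34; O2 -0.55, -0.48, -0.48; C4 0.34, 0.44, 0.45; C7 -0.33, -0.49, -0.48; C6 0.53, 0.46, 0.40; O5 -0.46, -0.53, -0.52.

C7 is the methylene carbon of the chain, placed between the carbinol carbon C4 and the acid carbon C6, and it becomes the terminal methylene end of the enediol. The computed charges show that among the named atoms C7 has become more negative by 0.16 e on the way to the transition state, more than any other. The reacting atoms form a ring of six atoms at the transition state. Across the six atoms of the ring, from the hydroxyl oxygen round to the acid oxygen, most of the shift in charge on the named atoms is done by the transition state.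

For the cleavage of the hydroxy acid into amide and enediol the calculation finds a 32.6 kcal/mol barrier in electronic energy above the minimum at the reactant end of the path at ωB97M-V/def2-TZVP//B3LYP-D3(BJ)/def2-SVP in the gas phase.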